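`C[C:1]#[C:8][CH2:4][N@@+:6](C)(Cc1ccccc1)[O-:9]`

Notes to self on one saddle point and the several numbers that can be quoted for it. As drawn, N6 carries the positive charge and four groups: a methyl group, a benzyl group, the negatively charged O9 and the methylene carbon C4. C4 is joined to the alkyne carbon C8, and the other alkyne carbon, C1, bears a methyl group. The reaction as drawn is `C[C:1]#[C:8][CH2:4][N@@+:6](C)(Cc1ccccc1)[O-:9]>>C[C:1](=[C:8]=[CH2:4])[O:9][N:6](C)Cc1ccccc1`. As drawn, from left to right, this step is a [2,3] shift of propargylamine N-oxides to O-allenyl hydroxylamines. C1-O9 forms and C4-N6 breaks. C8-C4 rises to a double bond, and C1-C8 is drawn triple on the left and double on the right. That leaves an allene with O9 on C1, and a neutral N6 that keeps its methyl and benzyl groups.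

How high is the barrier of this step? How far does that figure move when the kind of energy changes, and how far when the level changes on the same structures?

What follows is electronic energy at ωB97M-V/def2-TZVP on geometries from B3LYP-D3(BJ)/def2-SVP in the gas phase, with each barrier counted from the reactant at its lowest located minimum, wherever nothing else is named. Starting from the bare electronic energy, this step faces a barrier of 24.3 kcal/mol in electronic energy above the reactant at its lowest located minimum at ωB97M-V/def2-TZVP//B3LYP-D3(BJ)/def2-SVP in the gas phase. Next in line comes a barrier of 22.5 kcal/mol in electronic energy with zero-point energy above the reactant at its lowest located minimum at ωB97M-V/def2-TZVP//B3LYP-D3(BJ)/def2-SVP in the gas phase. Enthalpy gives a barrier of 22.4 kcal/mol in enthalpy above the reactant at its lowest located minimum at ωB97M-V/def2-TZVP//B3LYP-D3(BJ)/def2-SVP in the gas phase. The harmonic treatment of free energy comes to a barrier of 22.9 kcal/mol in free energy (harmonic, 1 atm) above the reactant at its lowest located minimum at ωB97M-V/def2-TZVP//B3LYP-D3(BJ)/def2-SVP in the gas phase.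

Treating low modes after Grimme places each vibration's entropy between that of a harmonic oscillator and that of a free rotor, the softer the vibration the closer to the rotor, while zero-point energy and enthalpy stay harmonic. With that treatment the step has a barrier of 22.6 kcal/mol in free energy (low modes after Grimme, 1 atm) above the reactant at its lowest located minimum at ωB97M-V/def2-TZVP//B3LYP-D3(BJ)/def2-SVP in the gas phase.

The standard state is the remaining item. The harmonic treatment gives a barrier of 22.9 kcal/mol in free energy (harmonic, 1 M) above the reactant at its lowest located minimum at ωB97M-V/def2-TZVP//B3LYP-D3(BJ)/def2-SVP in the gas phase. The low-mode treatment gives a barrier of 22.6 kcal/mol in free energy (low modes after Grimme, 1 M) above the reactant at its lowest located minimum at ωB97M-V/def2-TZVP//B3LYP-D3(BJ)/def2-SVP in the gas phase.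

Now the same geometries at other levels. In the calculation, one set of structures, the saddle point and the minima on both sides as optimised at B3LYP-D3(BJ)/def2-SVP, gives a barrier in electronic energy above the reactant at its lowest located minimum in the gas phase of 15.9 kcal/mol at B3LYP-D3(BJ)/def2-SVP, 18.1 kcal/mol at B3LYP-D3(BJ)/def2-TZVP, 23.9 kcal/mol at ωB97X-D/6-311+G(d,p), 23.8 kcal/mol at ωB97X-D/def2-TZVP and 24.3 kcal/mol at ωB97M-V/def2-TZVP. Taking the geometry's own level as the reference, from B3LYP-D3(BJ)/def2-SVP to B3LYP-D3(BJ)/def2-TZVP//B3LYP-D3(BJ)/def2-SVP the barrier, counted from the reactant at its lowest located minimum, rises by 2.2 kcal/mol; both barriers are in electronic energy in the gas phase. With that reference kept, from B3LYP-D3(BJ)/def2-SVP to ωB97X-D/6-311+G(d,p)//B3LYP-D3(BJ)/def2-SVP the barrier, counted from the reactant at its lowest located minimum, rises by 8.0 kcal/mol; both barriers are in electronic energy in the gas phase. Likewise, from B3LYP-D3(BJ)/def2-SVP to ωB97X-D/def2-TZVP//B3LYP-D3(BJ)/def2-SVP the barrier, counted from the reactant at its lowest located minimum, rises by 7.9 kcal/mol; both barriers are in electronic energy in the gas phase.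

Now where the step leads. The step has a -19.1 kcal/mol reaction energy in electronic energy between the minima at the two ends of the path at B3LYP-D3(BJ)/def2-SVP in the gas phase. The path shows a -14.4 kcal/mol reaction energy in electronic energy between the minima at the two ends of the path at ωB97M-V/def2-TZVP//B3LYP-D3(BJ)/def2-SVP in the gas phase.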